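Student: How high is the barrier of this step, and how much does the number depend on the level of theory?

Tutor: Start with the bonds, which you can read off the drawn reaction, `C[C:8]#[CH:4].c1coc(O[BH:6]Oc2ccco2)c1>>C/[CH:8]=[CH:4]/[B:6](Oc1ccco1)Oc1ccco1`. C4-B6 forms, C8-H6 forms and B6-H6 breaks. On the left, C4 is the end carbon of the alkyne and carries its own hydrogen, while C8 carries the methyl group. B6 carries H6 and two furyloxy groups, and both groups stay on boron in the product. C4-C8 is drawn as a triple bond on the left and as a double bond on the right. In the product, C8 carries the methyl group and the former H6, and C4 carries boron and its own hydrogen.

As drawn, from left to right, this step is a hydroboration of an alkyne by a free monomeric borane, boron and hydrogen adding to one side over four centres.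

The structures leave some questions open. How high does the saddle point stand above the separated molecules? What is the reaction energy? And what does each level give for these two numbers?

The saddle point and the minima on both sides were optimised at B3LYP-D3(BJ)/def2-SVP, and every other level here is a single point on those geometries. Here the level is B3LYP-D3(BJ)/def2-SVP in the gas phase, energies are told in electronic energy and a barrier is measured from the separated molecules, save where something else is named. For the geometry's own level, the calculation gives a barrier of 18.3 kcal/mol above the separated molecules, in electronic energy at B3LYP-D3(BJ)/def2-SVP in the gas phase. For the step as a whole it gives a reaction energy of -52.1 kcal/mol between the separate, relaxed molecules of the two sides, in electronic energy at B3LYP-D3(BJ)/def2-SVP in the gas phase.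

Now keep the functional and turn to the other basis set among these levels. This single point yields a barrier of 23.9 kcal/mol above the separated molecules, in electronic energy at B3LYP-D3(BJ)/def2-TZVP//B3LYP-D3(BJ)/def2-SVP in the gas phase. The step as a whole comes out with a reaction energy of -47.8 kcal/mol between the separate, relaxed molecules of the two sides, in electronic energy at B3LYP-D3(BJ)/def2-TZVP//B3LYP-D3(BJ)/def2-SVP in the gas phase. Read against the starting number, with B3LYP-D3(BJ)/def2-SVP as the reference, B3LYP-D3(BJ)/def2-TZVP//B3LYP-D3(BJ)/def2-SVP gives a barrier, counted from the separated molecules, that is 5.6 kcal/mol higher, in electronic energy in the gas phase.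

Two other functionals remain, each with that same basis set. The next single point yields a barrier of 20.9 kcal/mol above the separated molecules, in electronic energy at ωB97M-V/def2-TZVP//B3LYP-D3(BJ)/def2-SVP in the gas phase. Its value for the whole step is a reaction energy of -49.0 kcal/mol between the separate, relaxed molecules of the two sides, in electronic energy at ωB97M-V/def2-TZVP//B3LYP-D3(BJ)/def2-SVP in the gas phase. With B3LYP-D3(BJ)/def2-SVP as the reference, ωB97M-V/def2-TZVP//B3LYP-D3(BJ)/def2-SVP gives a barrier, counted from the separated molecules, that is 2.6 kcal/mol higher, in electronic energy in the gas phase.

The last level to visit brings a barrier of 22.0 kcal/mol above the separated molecules, in electronic energy at ωB97X-D/def2-TZVP//B3LYP-D3(BJ)/def2-SVP in the gas phase. For the whole step it brings a reaction energy of -49.6 kcal/mol between the separate, relaxed molecules of the two sides, in electronic energy at ωB97X-D/def2-TZVP//B3LYP-D3(BJ)/def2-SVP in the gas phase. With B3LYP-D3(BJ)/def2-SVP as the reference, ωB97X-D/def2-TZVP//B3LYP-D3(BJ)/def2-SVP gives a barrier, counted from the separated molecules, that is 3.7 kcal/mol higher, in electronic energy in the gas phase.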